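The case begins with two molecules and the groups on their reacting atoms. In `CCOC(=O)C[C:9]#[CH:3]` the triple bond stands at the end of the chain: C3 bears one hydrogen, and C9 bears the methylene group that links the alkyne to the ethyl ester. In `C[S:2][OH:7]` the sulfur S2 bears a methyl group and O7, and O7 bears the hydrogen H7. To reach either product, sulfur must bond to one alkyne carbon and H7 to the other, while the C3-C9 triple bond drops to a double bond and O7 stays on sulfur as a doubly bonded oxygen.

The drawn atoms allow two ways of doing this. One is `CCOC(=O)C[C:9]#[CH:3].C[S:2][OH:7]>>CCOC(=O)C/[CH:9]=[CH:3]/[S@:2](C)=[O:7]`, the path with sulfur at less substituted carbon. On it C3-S2 forms, C9-H7 forms and O7-H7 breaks. The other is `CCOC(=O)C[C:9]#[CH:3].C[S:2][OH:7]>>CCOC(=O)C[C:9](=[CH2:3])[S@:2](C)=[O:7]`, the path with sulfur at more substituted carbon. On it C9-S2 forms, C3-H7 forms and O7-H7 breaks. Two bonds form and one breaks on each path, and the two differ in which alkyne carbon takes sulfur and which takes hydrogen.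

The products show the contrast plainly. In `CCOC(=O)C/[CH:9]=[CH:3]/[S@:2](C)=[O:7]` C3 and C9 each carry one hydrogen, and sulfur stands on C3. In `[CH2:3]=[C:9](CC(=O)OCC)[S@:2](C)=[O:7]` C3 carries two hydrogens, and C9 carries sulfur as well as the methylene group. S2 keeps its methyl group in each product, and the ethyl ester is drawn unchanged.

For what follows, bond orders are Wiberg bond orders in the IAO basis, at B3LYP-D3(BJ)/def2-SVP. Several questions are open. How long are the changing bonds at each transition state? How far has the transfer of H7 come on each path? How high is each barrier, and do the two products differ in energy?

Three lengths describe each transition state, one for each bond that forms or breaks. Starting with the path that carries sulfur toward the terminal carbon, the optimised saddle point shows 1.45 Å for C9-H7 and 2.33 Å for C3-S2 and 1.16 Å for O7-H7 at the transition state of the sulfur at less substituted carbon path. As for the hydrogen, at the transition state of the sulfur at less substituted carbon path, O7-H7 and C9-H7 are about equally far along. The same questions now go to the path that carries sulfur toward the carbon bearing the methylene group. Its saddle point has 1.47 Å for C3-H7 and 2.38 Å for C9-S2 and 1.14 Å for O7-H7 at the transition state of the sulfur at more substituted carbon path. For its hydrogen, at the transition state of the sulfur at more substituted carbon path, O7-H7 and C3-H7 are about equally far along. Set side by side, the two paths are about the same in the O7-H7 distance, the mean share of their change in bond order that the three forming and breaking bonds have made and the synchronicity, all at the transition state.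

The energies come next. Here the level is ωB97M-V/def2-TZVP//B3LYP-D3(BJ)/def2-SVP in the gas phase, energies are told in electronic energy and a barrier is measured from the separated molecules, save where something else is named. For the two barriers, from the sulfur at more substituted carbon path to the sulfur at less substituted carbon path the barrier in electronic energy above the separated molecules at ωB97M-V/def2-TZVP//B3LYP-D3(BJ)/def2-SVP in the gas phase goes up by 4.1 kcal/mol, from 10.5 kcal/mol to 14.6 kcal/mol. On that comparison, the sulfur at more substituted carbon path is favoured over the sulfur at less substituted carbon path, of the paths computed.

The question of the products remains, and here the two drawn structures are set against each other. For these two sides of the fork, the reaction energy in electronic energy between the separate, relaxed molecules of the two sides at ωB97M-V/def2-TZVP//B3LYP-D3(BJ)/def2-SVP in the gas phase on the sulfur at less substituted carbon path, -32.0 kcal/mol, is higher than that on the sulfur at more substituted carbon path, -33.4 kcal/mol. The barriers can also be set side by side at the level used for the geometries, where the barrier in electronic energy above the separated molecules at B3LYP-D3(BJ)/def2-SVP in the gas phase on the sulfur at less substituted carbon path, 8.2 kcal/mol, is higher than that on the sulfur at more substituted carbon path, 3.8 kcal/mol.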